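I start at the reactant end, with every bond still as drawn. One partner is `C[N-:9][N+:4]#[C:6]C(F)(F)F`. It is a chain: a methyl group on N9, which carries the negative formal charge, then N4 with the positive formal charge, then C6, which bears the trifluoromethyl group. The other partner is `COC[C:3]#[C:5]C`. It is an alkyne. C3 carries the methoxymethyl group. C5 carries a methyl group.

Now the product, `COC[c:3]1[n:9](C)[n:4][c:6](C(F)(F)F)[c:5]1C`. I read the ring: C3, N9, N4, C6, C5, and back to C3. Five members. The substituents are where they were, each on its own atom. What has to happen is then clear from the drawings. C6-C5 forms. N9-C3 forms. Those are the two new bonds, one at each end of the chain, one at each alkyne carbon. The triple bond C5-C3 ends as a ring bond of the product, and so does the triple bond N4-C6. The reacting atoms form a ring of five at the transition state.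

I write down my questions. Where on the path does the transition state lie? How high is it? How do the two new bonds stand against each other there? Does the path hold any intermediate stop?

Conventions come next, and I want them fixed. For the energies, the level is B3LYP-D3(BJ)/def2-SVP in the gas phase and the energies are given in electronic energy, unless something else is named; a barrier is counted from the complex of the two partners. For the bonds, by bond order is meant the Wiberg bond order in the IAO basis.

I take the question of stops. In the calculation, the path runs in one stage. Good. There is one saddle point to find, and nothing else to look for between the ends.

Now I walk up to it. What I look at are the two gaps, C6 to C5 and N9 to C3, and the energy that goes with them. The calculation finds that at 20% of the stretch of the path in which the bonds change the electronic energy at B3LYP-D3(BJ)/def2-SVP in the gas phase is 11.8 kcal/mol above the complex of the two partners, with C6-C5 at 2.37 Å (bond order 0.21), N9-C3 at 2.45 Å (0.17). Where is the saddle point itself? The transition state lies at 20% of the stretch of the path in which the bonds change. I ask how that position is to be judged. Judged by how far the bond changes have come, the transition state is early.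

Next, the two bonds against each other. At the transition state, C6-C5 and N9-C3 are about equally far along.

Now the height. The climb comes out as a barrier of 11.8 kcal/mol in electronic energy above the complex of the two partners at B3LYP-D3(BJ)/def2-SVP in the gas phase. On the same geometries, a second method yields a barrier of 14.4 kcal/mol in electronic energy above the complex of the two partners at ωB97M-V/def2-TZVP//B3LYP-D3(BJ)/def2-SVP in the gas phase.

I go on past the top. Where does each new bond cross the midpoint of its change? For the carbon-carbon contact, C6-C5 reaches half of its change at 49% of the stretch of the path in which the bonds change. For the nitrogen-carbon contact, N9-C3 reaches half of its change at 56% of that stretch.

One stop remains, the product end. There I look at the same two distances again, now as ring bonds, and at the energy beside them. Close to the end of the path, at 98% of the stretch of the path in which the bonds change the electronic energy at B3LYP-D3(BJ)/def2-SVP in the gas phase is 84.3 kcal/mol below the complex of the two partners, with C6-C5 at 1.48 Å (bond order 1.22), N9-C3 at 1.47 Å (1.15).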